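`CC(=O)[C:6](C)=[N+:4]=[N-:1].FC(F)[C:3]#[CH:9]`

One group separates these two reactions: the carbon C3 of the triple bond carries a difluoromethyl group in one member, `[CH:9]#[C:3]C(F)F`, and a cyanomethyl group in the other, `[CH:9]#[C:3]CC#N`. The partner `CC(=O)C(C)=[N+]=[N-]` is the same in both, and the terminal carbon C9 bears a hydrogen in each. The difluoromethyl member is drawn as `CC(=O)[C:6](C)=[N+:4]=[N-:1].FC(F)[C:3]#[CH:9]>>CC(=O)[C@:6]1(C)[N:4]=[N:1][CH:9]=[C:3]1C(F)F`. Two bonds form, C6-C3 and N1-C9, and a ring of five atoms closes. The varied group stands directly on C3, an atom that gains a bond, and the other new bond, N1-C9, lies at the other end of the triple bond.

Two questions are open. How high is the barrier in each member? And does a change on C3 show up at C6-C3 alone, or at N1-C9 as well?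

Unless something else is named, an energy here is an electronic energy at ωB97M-V/def2-TZVP on geometries from B3LYP-D3(BJ)/def2-SVP in the gas phase and a barrier is counted from the separated molecules. On that footing, from the cyanomethyl member to the difluoromethyl member the barrier in electronic energy above the separated molecules at ωB97M-V/def2-TZVP//B3LYP-D3(BJ)/def2-SVP in the gas phase goes down by 1.5 kcal/mol, from 15.3 kcal/mol to 13.8 kcal/mol.

Next come the transition states themselves. At each one the reacting atoms form a ring of five atoms, and the non-reacting carbonyl group on C6 is s-trans, its oxygen on the side of its bond to C6 away from the double bond C6-N4. Bond orders are Wiberg bond orders in the IAO basis, at B3LYP-D3(BJ)/def2-SVP. The bond to ask about next is C6-C3, made at the carbon that bears the varied group. Has it come further than N1-C9 in the cyanomethyl member? N1-C9 and C6-C3 are about equally far along at the transition state of the cyanomethyl member. And in the difluoromethyl member? At the transition state of the difluoromethyl member, N1-C9 and C6-C3 are about equally far along.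

How do the lengths of these forming bonds and the evenness of their progress compare between the members? The two members are about the same in the C6-C3 distance, the N1-C9 distance, the mean share of their change in bond order that the two forming bonds have made and the synchronicity, all at the transition state. Where on the path do these structures stand? The transition state is early in both members.

Where does the step end? In each product, C6 is a ring carbon bearing the methyl group and the carbonyl group, with N4 and N1 joined by a double bond and C9 and C3 by another. The reaction energy in electronic energy between the separate, relaxed molecules of the two sides at ωB97M-V/def2-TZVP//B3LYP-D3(BJ)/def2-SVP in the gas phase for the cyanomethyl member, -52.6 kcal/mol, and that for the difluoromethyl member, -53.6 kcal/mol, are about the same. Finally, for the method behind the geometries, the barrier in electronic energy above the separated molecules at B3LYP-D3(BJ)/def2-SVP in the gas phase for the difluoromethyl member, 9.4 kcal/mol, is lower than that for the cyanomethyl member, 11.1 kcal/mol.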